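How high is the barrier of this step, and on which choices does the number quoted for it depend?

In `Fc1ccc([N:7]=[N+:3]=[N-:2])cc1`, N2 is the terminal nitrogen of the azide chain, N3 its centre and N7 the nitrogen that carries a fluorophenyl ring. In `CCC[C:6]#[C:4]C`, the triple bond C4-C6 has a methyl group on C4 and a propyl group on C6. The reaction as drawn is `Fc1ccc([N:7]=[N+:3]=[N-:2])cc1.CCC[C:6]#[C:4]C>>CCC[c:6]1[n:2][n:3][n:7](-c2ccc(F)cc2)[c:4]1C`. Two bonds form, N7-C4 and N2-C6. The product holds a ring of five atoms. In that ring the methyl group on C4 stands beside the fluorophenyl ring on N7, and the propyl group on C6 stands beside N2. As drawn, from left to right, this step is a 1,3-dipolar cycloaddition of an azide to an alkyne.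

From these structures the forecaster reasoned that an alkyne with two alkyl groups should be neither a good acceptor nor a strong donor. It reasoned that neither frontier-orbital pairing with the azide would be especially favourable, and that the fluorophenyl group would do little to change this. The two alkyl groups should also have to bend out of the line of the triple bond at a cost in energy. The forecaster expected the nearness of the aryl ring on N7 and the methyl group on C4 to add to that cost. The forecaster concluded that these costs should all push the barrier up. For the end of the path it reasoned that the step should trade pi bonds of alkyne and azide for the new bonds of a stable ring, and that the substituents on that ring would temper the gain slightly.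

Now the numbers: unless something else is named, an energy here is an electronic energy at ωB97M-V/def2-TZVP on geometries from B3LYP-D3(BJ)/def2-SVP in the gas phase and a barrier is counted from the separated molecules. The calculation finds a barrier of 20.7 kcal/mol at ωB97M-V/def2-TZVP//B3LYP-D3(BJ)/def2-SVP in the gas phase, in electronic energy, above the separated molecules. The blind forecast of 27.0 kcal/mol for the barrier in electronic energy above the separated molecules at ωB97M-V/def2-TZVP//B3LYP-D3(BJ)/def2-SVP in the gas phase proved 6.3 kcal/mol too high.

The minimum that the two partners form as a complex offers a second starting point. The same saddle point gives a barrier of 26.4 kcal/mol at ωB97M-V/def2-TZVP//B3LYP-D3(BJ)/def2-SVP in the gas phase, in electronic energy, above the complex of the two partners. The two zeros can also be set side by side on the geometries' own method. Counted from the complex of the two partners the barrier in electronic energy at B3LYP-D3(BJ)/def2-SVP in the gas phase is 7.2 kcal/mol higher than counted from the separated molecules. Keep basis-set superposition in mind: with a double-zeta basis, partners that sit close use each other's basis functions, so the complex and the saddle point both come out a few kcal/mol too low relative to the separated molecules. The next question is the method, with the geometries kept.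

The barrier in electronic energy above the separated molecules in the gas phase, always with the saddle point and the minima on both sides as optimised at B3LYP-D3(BJ)/def2-SVP, comes to 15.0 kcal/mol at B3LYP-D3(BJ)/def2-SVP, 23.8 kcal/mol at M06-2X/def2-TZVP, 22.7 kcal/mol at ωB97X-D/def2-TZVP and 20.7 kcal/mol at ωB97M-V/def2-TZVP. From B3LYP-D3(BJ)/def2-SVP to M06-2X/def2-TZVP//B3LYP-D3(BJ)/def2-SVP the barrier, counted from the separated molecules, rises by 8.8 kcal/mol; both barriers are in electronic energy in the gas phase. Likewise, from B3LYP-D3(BJ)/def2-SVP to ωB97X-D/def2-TZVP//B3LYP-D3(BJ)/def2-SVP the barrier, counted from the separated molecules, rises by 7.7 kcal/mol; both barriers are in electronic energy in the gas phase.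

The continuum media come last. Going from the gas phase to a conductor-like polarizable continuum model of acetonitrile at B3LYP-D3(BJ)/def2-SVP, in electronic energy, raises the barrier, counted from the separated molecules, by 1.6 kcal/mol. With the second model of that solvent, going from the gas phase to the SMD (solvation model based on density) continuum model of acetonitrile at B3LYP-D3(BJ)/def2-SVP, in electronic energy, moves the barrier, counted from the separated molecules, by 1.0 kcal/mol: the two values count as about the same. Going from the gas phase to a conductor-like polarizable continuum model of toluene at B3LYP-D3(BJ)/def2-SVP, in electronic energy, moves the barrier, counted from the separated molecules, by 0.9 kcal/mol: the two values count as about the same. With the second model of toluene, going from the gas phase to the SMD (solvation model based on density) continuum model of toluene at B3LYP-D3(BJ)/def2-SVP, in electronic energy, moves the barrier, counted from the separated molecules, by 0.3 kcal/mol: the two values count as about the same.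

What remains is where the step leads. The step shows a -61.6 kcal/mol reaction energy at B3LYP-D3(BJ)/def2-SVP in the gas phase, in electronic energy, between the minima at the two ends of the path. It also has a -64.8 kcal/mol reaction energy at ωB97M-V/def2-TZVP//B3LYP-D3(BJ)/def2-SVP in the gas phase, in electronic energy, between the minima at the two ends of the path. The calculation adds a -70.9 kcal/mol reaction energy at ωB97M-V/def2-TZVP//B3LYP-D3(BJ)/def2-SVP in the gas phase, in electronic energy, between the separate, relaxed molecules of the two sides. The blind forecast of -58.0 kcal/mol for the reaction energy in electronic energy between the separate, relaxed molecules of the two sides at ωB97M-V/def2-TZVP//B3LYP-D3(BJ)/def2-SVP in the gas phase proved 12.9 kcal/mol too high.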